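A: How high is the barrier when the rings turn about the marked bonds?

B: Take the drawings first, and the origin of the numbers. A neural network potential named OrbMol v2 gave both geometries and energies.

A: What is the first drawing?

B: Here is `[cH:10]1[c:4](-[c:3]2[cH:11]c(C(CC)=O)c(C)[n:6]2-[c:9]2ccc(S(=O)(N)=O)c[cH:1]2)[c:5]([Cl:2])cc(Cl)c1`, molecule A: a five-membered ring holding N6, with a dichlorobenzene ring on C3 and, on N6, a benzene ring carrying a sulfonamide group. C11 leads round to a carbon with a propanoyl group, then to a carbon with a methyl group, and that carbon is bonded to N6.

A: And the other?

B: Here is `N#C[c:19]1[c:18]([cH:14]c(-c2c3c([nH]c2)c(c(OC)c(c3)OC)OC)nc1N)-[c:16]1[cH:15]ccc([c:13]1[Cl:17])Cl`, molecule B: a pyridine ring with a dichlorobenzene ring on C18. Its ring nitrogen sits between a carbon carrying a methoxy-bearing indole and a carbon carrying an amino group. C19 lies next to that amino carbon, and C14 links C18 to the indole carbon.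

A: Is the motion the same in both?

B: The step, each time, is the passage of two joined aromatic rings through a common plane. Both bonds leave a dichlorobenzene ring, and the partner is five-membered in one drawing and six-membered in the other.

A: What sits beside each axis?

B: Around C4-C3 of molecule A, C5 bears a chlorine, C10 bears a hydrogen, N6 bears an aryl ring and C11 bears a hydrogen. Of the four atoms beside the axis of molecule B, C13 bears a chlorine, C15 bears a hydrogen, C19 bears a cyano group and C14 bears a hydrogen. The benzene side reads the same in both drawings, and the partner side differs.

A: Which atoms meet on the way through the plane?

B: At the saddle point C5 of molecule A faces C11 and C10 faces N6. Going through the plane brings C13 of molecule B past C14 and C15 past C19. The torsion C5-C4-C3-N6 of molecule A is 180° at the saddle point.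

A: How far does each pair of rings turn?

B: The twist of one ring against the other of molecule A goes from about 60° at the start to 0° at the saddle point and to about 70° at the end. The angle between the two ring planes of molecule B goes from about 65° at the start to 0° at the transition state and to about 65° at the end.

A: What happens at the top, atom by atom?

B: At the saddle point, where C5 of molecule A meets C11, Cl2···H11 is down to 2.37 Å. Where C10 of molecule A passes N6, the nearest approach is H10···C9 at 2.18 Å. Where C13 of molecule B passes C14, the nearest approach is Cl17···H14 at 2.21 Å. C4-C3 of molecule A goes from 1.47 Å at the start to 1.48 Å at the saddle point and to 1.47 Å at the end. At the start the angle C10-C4-C3 of molecule A is 120°, at the saddle point 122°, at the end 120°. N6-C9 of molecule A turns as well on the way.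

A: Back to my question, then: how high?

B: Counting starts at the starting minimum, in gas-phase electronic energy. The calculation returns a saddle point 8.7 kcal/mol above the start for molecule A and a barrier of 14.3 kcal/mol for molecule B. A single starting conformer stands behind each barrier.

A: How far apart are the two barriers?

B: Molecule B has the higher barrier, 5.6 kcal/mol above that of molecule A.

A: Does the axis alone carry that gap?

B: The molecules differ in more than the groups next to the axis.

A: What stands behind those energies?

B: The potential was fitted to ωB97M-V in def2-TZVPD.

A: Is that the only route over the top?

B: One transition state was found for each molecule, and more may exist.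

A: Do the two ends lie level?

B: The end minus the start of molecule A comes to 0.3 kcal/mol, and the two count as level. The end minus the start of molecule B is 0.2 kcal/mol, too little to call one the lower.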